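Question: which bonds change in the step `CO/[CH:1]=[CH:4]/CCC/[CH:7]=[C:6](\C(F)(F)F)[CH:2]=[CH2:9]>>CO[C@@H:1]1[CH2:9][CH:2]=[C:6](C(F)(F)F)[C@H:7]2CCC[C@H:4]21`, and what correction does its barrier carry? As drawn, from left to right, this step is an intramolecular Diels-Alder reaction.

Answer: a methoxy group sits on C1, which also carries one hydrogen and a double bond to C4. C4 carries one hydrogen and the tether, a chain of three methylene groups that ends on C7. As drawn, the methoxy group and the tether stand trans across C1-C4. C7 carries one hydrogen and a double bond to C6. C6 bears the trifluoromethyl group and is joined by a single bond to C2, and C2 is double-bonded to C9, a methylene end. The four carbons C9, C2, C6 and C7 make up the diene, and C1 and C4 are the alkene carbons that meet it. The reactant `[CH2:9]=[CH:2]/[C:6](=[CH:7]/CCC/[CH:4]=[CH:1]/OC)C(F)(F)F` is one open chain with no ring. Two bonds form: C9-C1 joins the methylene end to the carbon with the methoxy group, and C7-C4 joins the two carbons that carry the ends of the tether. C1-C4, C9-C2 and C6-C7 each drop to a single bond, and C2-C6 rises to a double bond. The product `CO[C@@H:1]1[CH2:9][CH:2]=[C:6](C(F)(F)F)[C@H:7]2CCC[C@H:4]21` is a bicycle: a new six-membered ring of C1, C9, C2, C6, C7 and C4, fused along the new bond C7-C4 to a new five-membered ring that holds the three methylene groups. C1 now bears the methoxy group and one hydrogen, C9 is a methylene group, and C6 bears the trifluoromethyl group on the new double bond. C7 and C4 each bear one hydrogen at the ring fusion.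

In this class one molecule passes through the saddle point; level, geometries and harmonic frequencies: B3LYP-D3(BJ)/def2-SVP, gas phase; both barriers count from the reactant at its lowest located minimum. The energy that vibrations keep at absolute zero, the zero-point energy, differs between starting point and saddle point: that difference is added. In electronic energy 22.6 kcal/mol, with zero-point energy 22.6 kcal/mol: this reaction's correction comes to 0.0 kcal/mol. Over 338 counted reactions of the class: a median of +0.8 kcal/mol, +0.4 kcal/mol to +1.1 kcal/mol for four in five. For a further reaction of the class: its electronic barrier plus 0.8 kcal/mol, margin 0.4 kcal/mol: enough in at least four of five counted reactions. This reaction's own sum, 23.4 kcal/mol, misses the computed 22.6 kcal/mol by 0.8 kcal/mol: outside the margin.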